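In `Clc1ccc([CH:2]=[N+:9]=[N-:7])cc1.NC(=O)[CH:8]=[CH2:5]>>NC(=O)[C@@H:8]1[N:7]=[N:9][C@H:2](c2ccc(Cl)cc2)[CH2:5]1` you have two bonds to make, C2-C5 and N7-C8. Which bonds give way? Nothing is drawn as cut outright: C2-N9 drops to a single bond, and C5-C8 drops to a single bond as well. Where do these atoms sit? C2 is the diazo carbon and carries the chlorophenyl ring. N7 is the terminal nitrogen with the formal negative charge, bonded to N9 with the formal positive charge. On the alkene, C5 is the methylene end and C8 carries the amide group. Join C2 to C5 and N7 to C8, and a five-membered ring closes through C2, C5, C8, N7 and N9, with a double bond drawn between N7 and N9. The step drawn here, read from left to right, is a 1,3-dipolar cycloaddition of a diazo compound to an alkene.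

The saddle point and the minima on both sides were optimised at B3LYP-D3(BJ)/def2-SVP, and every other level here is a single point on those geometries. At the saddle point the reacting atoms form a ring of five atoms, and the carbonyl group on C8 is s-cis: its oxygen stands on the same side of its bond to C8 as the double bond C5-C8. What is open for you now? How high is the barrier at the level of the geometries? What does each other level give for this saddle point? And how large is each shift?

From here on, energies are given in electronic energy at B3LYP-D3(BJ)/def2-SVP in the gas phase and a barrier is counted from the separated molecules, unless something else is named. Your starting number is a barrier of 4.6 kcal/mol at B3LYP-D3(BJ)/def2-SVP in the gas phase, in electronic energy, above the separated molecules. The first single point comes to a barrier of 3.1 kcal/mol at B3LYP-D3(BJ)/6-31G(d)//B3LYP-D3(BJ)/def2-SVP in the gas phase, in electronic energy, above the separated molecules. Take the second and you have a barrier of 3.8 kcal/mol at PBE0-D3(BJ)/def2-SVP//B3LYP-D3(BJ)/def2-SVP in the gas phase, in electronic energy, above the separated molecules. The third brings a barrier of 6.0 kcal/mol at PBE0-D3(BJ)/def2-TZVP//B3LYP-D3(BJ)/def2-SVP in the gas phase, in electronic energy, above the separated molecules. The fourth gives you a barrier of 8.4 kcal/mol at ωB97M-V/def2-TZVP//B3LYP-D3(BJ)/def2-SVP in the gas phase, in electronic energy, above the separated molecules.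

Now the product side: what does the whole step come to? The calculation starts you with a -32.4 kcal/mol reaction energy at B3LYP-D3(BJ)/def2-SVP in the gas phase, in electronic energy, between the separate, relaxed molecules of the two sides. The first single point has a -36.3 kcal/mol reaction energy at B3LYP-D3(BJ)/6-31G(d)//B3LYP-D3(BJ)/def2-SVP in the gas phase, in electronic energy, between the separate, relaxed molecules of the two sides. The second has a -40.8 kcal/mol reaction energy at PBE0-D3(BJ)/def2-SVP//B3LYP-D3(BJ)/def2-SVP in the gas phase, in electronic energy, between the separate, relaxed molecules of the two sides. With the third you read a -37.6 kcal/mol reaction energy at PBE0-D3(BJ)/def2-TZVP//B3LYP-D3(BJ)/def2-SVP in the gas phase, in electronic energy, between the separate, relaxed molecules of the two sides. The fourth comes to a -38.3 kcal/mol reaction energy at ωB97M-V/def2-TZVP//B3LYP-D3(BJ)/def2-SVP in the gas phase, in electronic energy, between the separate, relaxed molecules of the two sides.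

Back to the barrier, then, and to the shifts, taken in the same order. For the first single point, in electronic energy in the gas phase, the change from B3LYP-D3(BJ)/def2-SVP to B3LYP-D3(BJ)/6-31G(d)//B3LYP-D3(BJ)/def2-SVP lowers the barrier, counted from the separated molecules, by 1.5 kcal/mol. For the second, in electronic energy in the gas phase, the change from B3LYP-D3(BJ)/def2-SVP to PBE0-D3(BJ)/def2-SVP//B3LYP-D3(BJ)/def2-SVP moves the barrier, counted from the separated molecules, by 0.8 kcal/mol: the two values count as about the same. For the third, in electronic energy in the gas phase, the change from B3LYP-D3(BJ)/def2-SVP to PBE0-D3(BJ)/def2-TZVP//B3LYP-D3(BJ)/def2-SVP raises the barrier, counted from the separated molecules, by 1.4 kcal/mol. For the fourth, in electronic energy in the gas phase, the change from B3LYP-D3(BJ)/def2-SVP to ωB97M-V/def2-TZVP//B3LYP-D3(BJ)/def2-SVP raises the barrier, counted from the separated molecules, by 3.8 kcal/mol.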